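Question: when this azide adds across this nitro-substituted alkene, which of the two possible orientations has the lower barrier, and what do the two transition states look like?

The azide `COC[N:3]=[N+:4]=[N-:9]` carries a methoxymethyl group on N3, the substituted nitrogen. N4 is the central nitrogen and bears the formal positive charge, while the terminal nitrogen N9 has no substituent and bears the formal negative charge. The alkene `C/[CH:7]=[CH:2]/[N+](=O)[O-]` carries a nitro group on C2 and a methyl group on C7, and each of these carbons has one hydrogen. Either end of the azide can therefore meet either end of the alkene.

That gives a fork. One path is drawn as `COC[N:3]=[N+:4]=[N-:9].C/[CH:7]=[CH:2]/[N+](=O)[O-]>>COC[N:3]1[N:4]=[N:9][C@@H:7](C)[C@@H:2]1[N+](=O)[O-]`: the new bonds are N3-C2 and N9-C7, and the nitro-bearing carbon ends up on the substituted nitrogen. The rival path is drawn as `COC[N:3]=[N+:4]=[N-:9].C/[CH:7]=[CH:2]/[N+](=O)[O-]>>COC[N:3]1[N:4]=[N:9][C@@H:2]([N+](=O)[O-])[C@@H:7]1C`: the new bonds are N3-C7 and N9-C2, and the methyl-bearing carbon ends up on the substituted nitrogen, with the nitro-bearing carbon on the terminal one. On each path two bonds form, and C2-C7 and N3-N4 each drop to a single bond. Each product has a ring of five atoms, made of the three nitrogens and the two former alkene carbons.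

The forecaster reasoned that the filled orbital of the azide and the empty orbital of the alkene would control the addition. It mistakenly reasoned that the largest lobe of the filled orbital would sit on N9, whereas in such an azide it sits on the substituted nitrogen, N3. It expected the largest lobe of the empty orbital to sit on C7, with the nitro group pulling density toward itself. From its mistaken premise about the azide, the forecaster thought that pairing N9 with C7 and N3 with C2 would give the strongest stabilization. The forecaster thought that the crossed pairing would gain much less and would leave developing charge on the methyl-bearing carbon. The forecaster expected that the path with the nitro-bearing carbon at the substituted nitrogen would have the lower barrier. It also guessed a size for the gap.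

The barriers come next, and the level is ωB97M-V/def2-TZVP//B3LYP-D3(BJ)/def2-SVP in the gas phase, the energies are given in electronic energy and a barrier is counted from the separated molecules, unless something else is named. The blind forecast that the nitro-bearing carbon at substituted nitrogen path would have the lower barrier does not hold: the barrier in electronic energy above the separated molecules at ωB97M-V/def2-TZVP//B3LYP-D3(BJ)/def2-SVP in the gas phase on the nitro-bearing carbon at terminal nitrogen path, 15.9 kcal/mol, is lower than that on the nitro-bearing carbon at substituted nitrogen path, 19.1 kcal/mol. On the size of the gap, the blind forecast of 2.5 kcal/mol for the gap by which the nitro-bearing carbon at substituted nitrogen path would lie below the other, both barriers taken in electronic energy above the separated molecules at ωB97M-V/def2-TZVP//B3LYP-D3(BJ)/def2-SVP in the gas phase, came out 5.7 kcal/mol too large. The nitro-bearing carbon at terminal nitrogen path is favoured over the nitro-bearing carbon at substituted nitrogen path, of the paths computed. Set side by side, the barrier in electronic energy above the separated molecules at ωB97M-V/def2-TZVP//B3LYP-D3(BJ)/def2-SVP in the gas phase of the nitro-bearing carbon at terminal nitrogen path lies 3.2 kcal/mol below that of the nitro-bearing carbon at substituted nitrogen path.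

What do the two saddle points look like? For the changes in bonding, the bond orders are of Wiberg's kind, in the IAO basis, at B3LYP-D3(BJ)/def2-SVP. N3-C2 at the transition state of the nitro-bearing carbon at substituted nitrogen path, 2.10 Å, is longer than N9-C7, 2.03 Å. N3-C2 stands at 33% of its change in bond order at the transition state of the nitro-bearing carbon at substituted nitrogen path, while N9-C7 stands at 44% of its change in bond order. The rival structure carries the other pair of new bonds. N3-C7 at the transition state of the nitro-bearing carbon at terminal nitrogen path, 2.03 Å, is shorter than N9-C2, 2.23 Å. N3-C7 stands at 41% of its change in bond order at the transition state of the nitro-bearing carbon at terminal nitrogen path, while N9-C2 stands at 31% of its change in bond order. As for the position of these saddle points along the paths, the transition state is early in both paths.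

The closed rings are the next question. The reaction energy in electronic energy between the separate, relaxed molecules of the two sides at ωB97M-V/def2-TZVP//B3LYP-D3(BJ)/def2-SVP in the gas phase on the nitro-bearing carbon at terminal nitrogen path, -30.9 kcal/mol, is higher than that on the nitro-bearing carbon at substituted nitrogen path, -33.1 kcal/mol.

The method used for the geometries supplies a second pair of barriers. The barrier in electronic energy above the separated molecules at B3LYP-D3(BJ)/def2-SVP in the gas phase on the nitro-bearing carbon at substituted nitrogen path, 11.3 kcal/mol, is higher than that on the nitro-bearing carbon at terminal nitrogen path, 9.4 kcal/mol.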